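`CC[C:4](=[O:2])/[C:1](Cl)=[C:8](/C)[O:9][SiH:5](C)C`

I look at the drawing first. C4 carries an ethyl group and a double bond to O2. C1, its neighbour, carries a chlorine and a double bond to C8. C8 carries a methyl group and O9. O9 holds Si5, and Si5 has one hydrogen and two methyl groups.

Here is the step: `CC[C:4](=[O:2])/[C:1](Cl)=[C:8](/C)[O:9][SiH:5](C)C>>CC/[C:4]([O:2][SiH:5](C)C)=[C:1](\Cl)[C:8](C)=[O:9]`.

I read off the changes. O2-Si5 forms and O9-Si5 breaks. C4-C1 rises to a double bond and C1-C8 drops to a single bond. C8-O9 rises to a double bond and O2-C4 drops to a single bond. The product has the silyl group on O2, and C8 is now a carbonyl carbon with its methyl group.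

The step drawn here, read from left to right, is a 1,5-shift of a silyl group between the two oxygens of a silyl enol ether of a 1,3-dicarbonyl compound.

What should it cost? The forecaster reasoned that both oxygens would stand on one side of the double bond. It expected silicon to bridge them at no torsional cost. The forecaster pictured a pentacoordinate silicon with two partial bonds to oxygen. It reasoned that silicon would tolerate this well with a hydride and two small methyl groups on it. The forecaster argued that the chlorine on C1 would raise the barrier slightly, and that delocalization at the saddle point would compensate.

And the two ends? The forecaster reasoned that they would be almost level. It expected the product to lie slightly lower because the ethyl group should stabilize the enol ether double bond a little more than it stabilizes a carbonyl.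

Now I need a convention: the level is ωB97M-V/def2-TZVP//B3LYP-D3(BJ)/def2-SVP in the gas phase and the energies are given in electronic energy, unless something else is named; a barrier is counted from the reactant at its lowest located minimum.

I take the bare electronic energy and commit to it: the calculation gives a barrier in electronic energy above the reactant at its lowest located minimum at ωB97M-V/def2-TZVP//B3LYP-D3(BJ)/def2-SVP in the gas phase that comes to 7.0 kcal/mol.

The blind forecast of 19.0 kcal/mol for the barrier in electronic energy above the reactant at its lowest located minimum at ωB97M-V/def2-TZVP//B3LYP-D3(BJ)/def2-SVP in the gas phase lies 12.0 kcal/mol over the calculated value.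

Zero-point energy is my next stop, and there I write down a barrier in electronic energy with zero-point energy above the reactant at its lowest located minimum at ωB97M-V/def2-TZVP//B3LYP-D3(BJ)/def2-SVP in the gas phase that comes to 6.9 kcal/mol. Going from electronic energy to electronic energy with zero-point energy at B3LYP-D3(BJ)/def2-SVP in the gas phase moves the barrier, counted from the reactant at its lowest located minimum, by 0.0 kcal/mol, which counts as about the same.

The enthalpy of activation is the heat content of the saddle point minus that of the reactant, with vibrational, rotational and translational energy included.

For that quantity I note a barrier in enthalpy above the reactant at its lowest located minimum at ωB97M-V/def2-TZVP//B3LYP-D3(BJ)/def2-SVP in the gas phase that comes to 6.3 kcal/mol.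

I go on to free energy and reach a barrier in free energy (harmonic, 1 atm) above the reactant at its lowest located minimum at ωB97M-V/def2-TZVP//B3LYP-D3(BJ)/def2-SVP in the gas phase that comes to 8.2 kcal/mol. Going from electronic energy to free energy (harmonic, 1 atm) at B3LYP-D3(BJ)/def2-SVP in the gas phase raises the barrier, counted from the reactant at its lowest located minimum, by 1.2 kcal/mol.

I change the treatment of the low modes and arrive at a barrier in free energy (low modes after Grimme, 1 atm) above the reactant at its lowest located minimum at ωB97M-V/def2-TZVP//B3LYP-D3(BJ)/def2-SVP in the gas phase that comes to 7.7 kcal/mol.

The standard state remains. The harmonic treatment gives a barrier in free energy (harmonic, 1 M) above the reactant at its lowest located minimum at ωB97M-V/def2-TZVP//B3LYP-D3(BJ)/def2-SVP in the gas phase that comes to 8.2 kcal/mol. With the low modes treated after Grimme, I close on a barrier in free energy (low modes after Grimme, 1 M) above the reactant at its lowest located minimum at ωB97M-V/def2-TZVP//B3LYP-D3(BJ)/def2-SVP in the gas phase that comes to 7.7 kcal/mol.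

Where does the step lead? I get a reaction energy in electronic energy between the minima at the two ends of the path at ωB97M-V/def2-TZVP//B3LYP-D3(BJ)/def2-SVP in the gas phase that comes to 0.8 kcal/mol. I note a reaction energy in electronic energy between the minima at the two ends of the path at B3LYP-D3(BJ)/def2-SVP in the gas phase that comes to 0.2 kcal/mol. I write down a reaction energy in electronic energy between the separate, relaxed molecules of the two sides at ωB97M-V/def2-TZVP//B3LYP-D3(BJ)/def2-SVP in the gas phase that comes to -0.1 kcal/mol.

The blind forecast of -0.5 kcal/mol for the reaction energy in electronic energy between the separate, relaxed molecules of the two sides at ωB97M-V/def2-TZVP//B3LYP-D3(BJ)/def2-SVP in the gas phase lies 0.4 kcal/mol under the calculated value and counts as a hit.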